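`CC(=O)/[CH:1]=[C:6](/[C:3](C)=O)[NH2:2]`

How far does the barrier of the step drawn here differ between two kinds of calculation, and which bonds do its structures say must change? As drawn, an amino group and an acetyl group sit on C6, while a second acetyl group and one hydrogen sit on C1, in the step `CC(=O)/[CH:1]=[C:6](/[C:3](C)=O)[NH2:2]>>CC(=O)[CH:1]([C:3](C)=O)[C-:6]=[NH2+:2]`. What is called its class here: steps of two public data sets, computed anew, whose bonds form, break and change in order between the same elements and in the same pattern as this one's.

C1 and C6 are joined by a carbon-carbon double bond, and the reactant carries no formal charge. The two acetyl groups stand on opposite sides of that double bond as drawn. C3 is the carbonyl carbon of the acetyl group on C6; it bears a methyl group and a carbonyl oxygen, and both stay on it through the step. N2 is the nitrogen of the amino group, bears two hydrogens and is bonded to C6 alone. The carbonyl carbon of the other acetyl group is bonded to C1, and none of its bonds change.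

One bond forms and one breaks. C6-C3 breaks and C3-C1 forms, which carries the acetyl group from C6 to the neighbouring carbon C1. C6-C1 drops to a single bond, and C6-N2 rises to a double bond. At the saddle point, C1, C3 and C6 form a ring of three atoms, and C6-N2 lies outside that ring.

In the product, C1 is a saturated carbon bearing one hydrogen, both acetyl groups and C6. C6 has C1 and N2 as its two neighbours and carries a formal negative charge, and N2 carries a formal positive charge.

Barriers from the minimum at the reactant end of the path, in electronic energy, in the gas phase, on geometries optimised at B3LYP-D3(BJ)/def2-SVP. The barrier of this step: 63.0 kcal/mol at M06-2X/def2-TZVP; 62.5 kcal/mol at ωB97M-V/def2-TZVP; the move, -0.5 kcal/mol. That move has a median of -0.3 kcal/mol in its class (116 steps computed alike) and runs from -1.1 kcal/mol to +0.6 kcal/mol in eight of ten: this step lies inside that span. A small median move, -0.3 kcal/mol: what counts on a next step of this class computed alike is the allowance, 0.9 kcal/mol around the barrier at M06-2X/def2-TZVP with the median added: it held in eight of ten or more of these steps. For this step the sum is 62.7 kcal/mol and the barrier at ωB97M-V/def2-TZVP 62.5 kcal/mol: 0.2 kcal/mol apart, within the allowance; without the median added the miss is 0.5 kcal/mol; this step is one of the 116 steps counted.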